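Let us start with what stands on the board. One molecule is `C=CC[N:9]=[N+:2]=[N-:8]`. The allyl group sits on N9, N2 is the middle nitrogen of the chain, and N8 stands at its open end. The other molecule is `CO/[CH:5]=[CH:4]/C`. The methoxy group sits on C5, the methyl group sits on C4, and a double bond joins these two carbons.

Two bonds must form, and we have two ways of pairing the ends. In one, N9 bonds to C5 and N8 bonds to C4, and we call this the methoxy-bearing carbon at substituted nitrogen path: `C=CC[N:9]=[N+:2]=[N-:8].CO/[CH:5]=[CH:4]/C>>C=CC[N:9]1[N:2]=[N:8][C@@H:4](C)[C@@H:5]1OC`. In the other, N9 bonds to C4 and N8 bonds to C5, and we call this the methoxy-bearing carbon at terminal nitrogen path: `C=CC[N:9]=[N+:2]=[N-:8].CO/[CH:5]=[CH:4]/C>>C=CC[N:9]1[N:2]=[N:8][C@H:5](OC)[C@H:4]1C`. Either way the drawn product is a ring of five atoms, with N9, N2, N8 and both carbons in it. The bond between C4 and C5 drops to a single bond, as does the bond between N9 and N2, and N2 and N8 share the double bond of the ring.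

What could one say from the drawings alone? The forecaster reasoned that the oxygen lone pair would push electron density onto C4. It reasoned that C4 would be the nucleophilic end of the alkene and that C5 would carry the positive character. The forecaster thought that N8 would be the electrophilic end of the azide and N9 the donor end. It expected C4 to pair with N8 and C5 to pair with N9. The forecaster argued that the reversed pairing would work against the polarization of both molecules. The forecaster expected that the methoxy-bearing carbon at substituted nitrogen path would have the lower barrier and guessed a size for the gap.

Unless the sentence names something else, read every energy as electronic energy at ωB97M-V/def2-TZVP on geometries from B3LYP-D3(BJ)/def2-SVP in the gas phase and every barrier as measured from the separated molecules. The blind forecast that the methoxy-bearing carbon at substituted nitrogen path would have the lower barrier holds: the barrier in electronic energy above the separated molecules at ωB97M-V/def2-TZVP//B3LYP-D3(BJ)/def2-SVP in the gas phase on the methoxy-bearing carbon at terminal nitrogen path, 22.2 kcal/mol, is higher than that on the methoxy-bearing carbon at substituted nitrogen path, 21.0 kcal/mol. On the size of the gap, the blind forecast of 2.5 kcal/mol for the gap by which the methoxy-bearing carbon at substituted nitrogen path would lie below the other, both barriers taken in electronic energy above the separated molecules at ωB97M-V/def2-TZVP//B3LYP-D3(BJ)/def2-SVP in the gas phase, came out 1.3 kcal/mol too large, which counts as a hit.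

We can now write the two paths side by side. The barrier in electronic energy above the separated molecules at ωB97M-V/def2-TZVP//B3LYP-D3(BJ)/def2-SVP in the gas phase of the methoxy-bearing carbon at substituted nitrogen path lies 1.2 kcal/mol below that of the methoxy-bearing carbon at terminal nitrogen path. The methoxy-bearing carbon at substituted nitrogen path is favoured over the methoxy-bearing carbon at terminal nitrogen path, of the paths computed. A second pair of barriers goes on the board beside these. The barrier in electronic energy above the separated molecules at B3LYP-D3(BJ)/def2-SVP in the gas phase on the methoxy-bearing carbon at terminal nitrogen path, 14.8 kcal/mol, and that on the methoxy-bearing carbon at substituted nitrogen path, 14.0 kcal/mol, are about the same.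

Now we turn to the drawn rings at the far end of each path. The reaction energy in electronic energy between the separate, relaxed molecules of the two sides at ωB97M-V/def2-TZVP//B3LYP-D3(BJ)/def2-SVP in the gas phase on the methoxy-bearing carbon at terminal nitrogen path, -31.7 kcal/mol, is higher than that on the methoxy-bearing carbon at substituted nitrogen path, -33.7 kcal/mol.

Back to the saddle points, where the reacting atoms form a ring of five atoms in each path. Before we say how far the bonds have come, we need a convention: bond orders are Wiberg bond orders in the IAO basis and charges are IAO charges, at B3LYP-D3(BJ)/def2-SVP. Where do the saddle points lie along the paths? The transition state is early in both paths. For the two new bonds, the optimised structure has N9-C5 at 2.23 Å and N8-C4 at 2.09 Å at the transition state of the methoxy-bearing carbon at substituted nitrogen path. The other saddle point has N9-C4 at 2.14 Å and N8-C5 at 2.19 Å at the transition state of the methoxy-bearing carbon at terminal nitrogen path. In that second structure, at the transition state of the methoxy-bearing carbon at terminal nitrogen path, N8-C5 and N9-C4 are about equally far along.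

What about the nitrogen ends of the new bonds? At N9, the charge on N9 at the transition state of the methoxy-bearing carbon at terminal nitrogen path, -0.21 e, is more positive than that at the transition state of the methoxy-bearing carbon at substituted nitrogen path, -0.25 e. At N8, the charge on N8 at the transition state of the methoxy-bearing carbon at terminal nitrogen path, -0.22 e, and that at the transition state of the methoxy-bearing carbon at substituted nitrogen path, -0.20 e, are about the same.

Does the charge on N9 at the transition state go along with the barrier here?

In this pair the lower barrier in electronic energy above the separated molecules at ωB97M-V/def2-TZVP//B3LYP-D3(BJ)/def2-SVP in the gas phase goes with the more negative charge on N9 at the transition state.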